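How do the new bonds of this ring get made, and does one of them come ahead of the other?

Let us begin at the reactant end of the path, with the two molecules as drawn and each of them intact. The reaction is `CS(=O)(=O)[N:2]=[N+:5]=[N-:1].c1csc([C:8]#[CH:7])c1>>CS(=O)(=O)[n:2]1[n:5][n:1][cH:7][c:8]1-c1cccs1`. The step drawn here, read from left to right, is a 1,3-dipolar cycloaddition of an azide to an alkyne.

Read the azide along its chain of three nitrogen atoms. N2 carries the methanesulfonyl group through its bond to sulfur, N5 in the middle bears the formal positive charge, and N1 at the far end bears the formal negative charge. Now read the alkyne. C8 carries the thiophene ring, C7 carries the hydrogen, and the two are joined by a triple bond.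

Next compare this with the right-hand side. The product holds a five-membered ring with three nitrogen atoms in a row and two carbon atoms. Two bonds form to close it: N2-C8 and N1-C7. The methanesulfonyl group stays on N2, and the thiophene ring stays on C8, so these two groups end up on neighbouring ring atoms. C8-C7 and N5-N1 both stay in place as ring bonds.

So there are two pairs of atoms to watch, and for each pair we want a length, a bond order and the energy at that spot. Here the level is B3LYP-D3(BJ)/def2-SVP in the gas phase, energies are told in electronic energy and a barrier is measured from the complex of the two partners, save where something else is named. By bond order is meant the Wiberg bond order in the IAO basis, by charge the IAO charge.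

Start with the pairs N2 and C8, and N1 and C7: 3% into the stretch of the path in which the bonds change, the electronic energy at B3LYP-D3(BJ)/def2-SVP in the gas phase stands at 16.9 kcal/mol above the complex of the two partners; N2-C8 is 2.51 Å long (bond order 0.06), N1-C7 is 2.40 Å long (0.10).

Where does the transition state lie? The transition state comes at 27% of the stretch of the path in which the bonds change.

How far have the bonds come there? Judged by how far the bond changes have come at the transition state, 21% on average (under 40% early, over 60% late), the transition state is early; the per cent of the stretch says where it lies on the way, which is another measure.

How high is that saddle point? The calculation gives a 22.2 kcal/mol barrier above the complex of the two partners, in electronic energy at B3LYP-D3(BJ)/def2-SVP in the gas phase. Beside it stands a 26.1 kcal/mol barrier above the complex of the two partners, in electronic energy at ωB97M-V/def2-TZVP//B3LYP-D3(BJ)/def2-SVP in the gas phase.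

Now to your own question: do N2-C8 and N1-C7 change together, or one after the other? Along the path N2-C8 lags behind N1-C7. N1-C7 reaches half of its change at 43% of the stretch of the path in which the bonds change, and N2-C8 reaches half of its change at 67% of that stretch. The path has a single stage.

Look once more at the pairs on C8 and C7: 50% into the stretch of the path in which the bonds change, the electronic energy at B3LYP-D3(BJ)/def2-SVP in the gas phase stands at 13.0 kcal/mol above the complex of the two partners; N2-C8 is 2.17 Å long (bond order 0.39), N1-C7 is 1.69 Å long (0.80). At 50% of that stretch the path is not yet at its end: the energy there lies 66.8 kcal/mol above the minimum at the product end of the path. The step as a whole has a -53.8 kcal/mol reaction energy between the minima at the two ends of the path, in electronic energy at B3LYP-D3(BJ)/def2-SVP in the gas phase.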